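`C[CH:6]=[CH2:4].C=[CH:5][N:3](N)O`

Two bonds have to be made, C6-C5 and C4-N3, and one has to be broken, N3-C5, while C6-C4 drops to a single bond. In `[CH2:4]=[CH:6]C`, C6 carries the methyl group and C4 is the terminal methylene. In `C=[CH:5][N:3](N)O`, N3 carries an amino group, a hydroxy group and a vinyl group attached through C5. In the product `C=[CH:5][CH:6](C)[CH2:4][N:3](N)O`, N3 keeps its amino and hydroxy groups, and the chain runs from N3 through C4 and C6 to C5, so the two carbons of the double bond in `C=CC` have entered the old N3-C5 link. All four of these atoms take part in the change, and at the saddle point the reacting atoms form a ring of four atoms. The saddle point and the minima on both sides were optimised at B3LYP-D3(BJ)/def2-SVP in the gas phase; B3LYP/def2-SVP and ωB97M-V/def2-TZVP are single points on those geometries. How high is the barrier to this exchange of partners, and how far does the number differ from level to level? Throughout, energies are given in electronic energy at B3LYP-D3(BJ)/def2-SVP in the gas phase, unless something else is named, and a barrier is counted from the separated molecules. For the optimised structures, the calculation gives a 56.3 kcal/mol barrier in electronic energy above the separated molecules at B3LYP-D3(BJ)/def2-SVP in the gas phase. The first single point keeps the basis set and omits the dispersion term. It yields a 64.3 kcal/mol barrier in electronic energy above the separated molecules at B3LYP/def2-SVP//B3LYP-D3(BJ)/def2-SVP in the gas phase. At B3LYP-D3(BJ)/def2-SVP, in electronic energy, the D3(BJ) dispersion term lowers the barrier, counted from the separated molecules, by 8.0 kcal/mol. The second single point changes both the functional and the basis set. Here the computed value is a 60.5 kcal/mol barrier in electronic energy above the separated molecules at ωB97M-V/def2-TZVP//B3LYP-D3(BJ)/def2-SVP in the gas phase. Set against B3LYP-D3(BJ)/def2-SVP, ωB97M-V/def2-TZVP//B3LYP-D3(BJ)/def2-SVP raises the barrier, counted from the separated molecules, by 4.2 kcal/mol, both in electronic energy in the gas phase.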